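`COC(=O)O[C:4]1=[CH:8][C@@:5](C)([C:9](C)=O)[CH:1]=[CH:3]1`

As drawn, the reacting carbon C5 is a quaternary ring carbon: it carries a methyl group and the acetyl group, whose carbonyl carbon is C9, and its ring neighbours are C8 and C1. C1 bears a hydrogen and is double-bonded to C3. C8 also bears a hydrogen and is double-bonded to C4, and C4 holds the methyl carbonate group through oxygen. C3 and C4 are joined to each other. The ring as drawn has five carbons. The step is drawn as `COC(=O)O[C:4]1=[CH:8][C@@:5](C)([C:9](C)=O)[CH:1]=[CH:3]1>>COC(=O)O[C:4]1=[CH:3][C@H:1]([C:9](C)=O)[C:5](C)=[CH:8]1`. The step drawn here, read from left to right, is a [1,5]-sigmatropic shift of an acyl group around a cyclopentadiene ring.

In the drawing, C9-C1 forms and C9-C5 breaks. C5-C8 rises to a double bond, C3-C4 rises to a double bond, and C1-C3 and C4-C8 each drop to a single bond. On the right-hand side, C1 holds the acetyl group and a hydrogen, and C5 holds the methyl group.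

From these structures the forecaster reasoned that the acetyl group would move in one concerted stage. The forecaster pictured a single cyclic transition state with C9 bridging C5 and C1. The forecaster expected the breaking of C9-C5 to run ahead of the formation of C9-C1, because loosening that bond would let C5 become planar. The forecaster judged that the transition state should be central, on the mistaken premise that the old and new bonds go to equivalent ring positions; in fact C5 bears a methyl group and C1 a hydrogen. It reasoned that the two ends would be roughly comparable in energy, so the barrier should be governed by the intrinsic cost of the cyclic transition state.

Now to the path itself: barriers are counted from the minimum at the reactant end of the path; unless something else is named they are given in electronic energy, in the gas phase, at B3LYP-D3(BJ)/def2-SVP. Bond orders are Wiberg bond orders in the IAO basis and charges are IAO charges. The atom to watch is C9, with its distances to C1 and C5. In the calculation, 1% into the stretch of the path in which the bonds change, the electronic energy at B3LYP-D3(BJ)/def2-SVP in the gas phase stands at 5.0 kcal/mol above the minimum at the reactant end of the path; C9-C1 is 2.28 Å long (bond order 0.07), C9-C5 is 1.59 Å long (0.85).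

Where does the transition state lie? The transition state lies at 53% of the stretch of the path in which the bonds change. The same atoms, C9, C1 and C5, come next. 53% into the stretch of the path in which the bonds change, the electronic energy at B3LYP-D3(BJ)/def2-SVP in the gas phase stands at 19.3 kcal/mol above the minimum at the reactant end of the path; C9-C1 is 1.95 Å long (bond order 0.40), C9-C5 is 1.94 Å long (0.41). On the position of this saddle point, the blind forecast that the transition state would be central holds: the two forming and breaking bonds have made 49% of their change in bond order at the transition state, on average: by that measure (under 40% early, over 60% late) it is central; where it lies on the way, in per cent of the stretch, is another measure.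

Do C9-C1 and C9-C5 change together or one after the other? The blind forecast that C9-C5 would change before C9-C1 along the path has the numbers leaning in its favour: by the transition state C9-C5 has lost more bond order than C9-C1 has gained, which puts C9-C5 ahead, though not by enough on every measure for a firm call.

Regarding the profile, the forecast that the path would run in one stage holds: the path has a single stage.

How high is the climb? The calculation gives a 22.3 kcal/mol barrier in electronic energy above the minimum at the reactant end of the path at ωB97M-V/def2-TZVP//B3LYP-D3(BJ)/def2-SVP in the gas phase. The path's own figure is a 19.3 kcal/mol barrier in electronic energy above the minimum at the reactant end of the path at B3LYP-D3(BJ)/def2-SVP in the gas phase. The blind forecast of 27.0 kcal/mol for the barrier in electronic energy above the minimum at the reactant end of the path at B3LYP-D3(BJ)/def2-SVP in the gas phase came out 7.7 kcal/mol too high.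

The point at 53% of the stretch of the path in which the bonds change is not the path's end: its energy stands 21.5 kcal/mol above the minimum at the product end of the path. The step has a reaction energy in electronic energy between the minima at the two ends of the path at B3LYP-D3(BJ)/def2-SVP in the gas phase that comes to -2.2 kcal/mol.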